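I start with what is drawn. Both reactions use the same partner, `[CH2:2]=[CH:7]C(N)=O`, and the two members differ only in the furan. One member has `CC[c:9]1[cH:1][cH:3][cH:4]o1` and the other has `CC(=O)N[c:9]1[cH:1][cH:3][cH:4]o1`. I find the difference at the ring carbon C9, which carries an ethyl group in one member and an acetamido group in the other. C9 and C4 both sit next to the ring oxygen. In the partner, C7 bears the amide group and C2 is the methylene end. Two bonds must form: C9-C7 and C4-C2. C1-C3 rises to a double bond, while C2-C7, C9-C1 and C3-C4 drop to single bonds. The varied group stands directly on an atom that gains a bond. I commit to that as the place to watch.

What would such a group do to the reaction? The forecaster reasoned that an ethyl group would be a weak donor. It reasoned that the nitrogen lone pair of the acetamido group would push electron density into the ring more effectively. The forecaster argued that a nitrogen on C9 should ease the partial positive character expected there. The forecaster expected the acetamido member to have the lower barrier, and it guessed a size for the gap.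

Barriers are counted from the separated molecules; unless something else is named they are given in electronic energy, in the gas phase, at ωB97M-V/def2-TZVP//B3LYP-D3(BJ)/def2-SVP. Each member's transition state is the exo one; the endo paths are not compared here. On the direction, the blind forecast that the acetamido member would have the lower barrier holds: the barrier in electronic energy above the separated molecules at ωB97M-V/def2-TZVP//B3LYP-D3(BJ)/def2-SVP in the gas phase for the acetamido member, 12.3 kcal/mol, is lower than that for the ethyl member, 18.0 kcal/mol. The blind forecast of 2.5 kcal/mol for the gap by which the acetamido member would lie below the other, both barriers taken in electronic energy above the separated molecules at ωB97M-V/def2-TZVP//B3LYP-D3(BJ)/def2-SVP in the gas phase, came out 3.2 kcal/mol too small.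

Taken from one member to the other, the barrier in electronic energy above the separated molecules at ωB97M-V/def2-TZVP//B3LYP-D3(BJ)/def2-SVP in the gas phase of the acetamido member lies 5.7 kcal/mol below that of the ethyl member. For a second reading of the same pair, the barrier in electronic energy above the separated molecules at B3LYP-D3(BJ)/def2-SVP in the gas phase for the ethyl member, 14.2 kcal/mol, is higher than that for the acetamido member, 7.0 kcal/mol.

Now I go into the transition states, one bond at a time. I fix the terms here. Bond orders are Wiberg bond orders in the IAO basis and charges are IAO charges, at B3LYP-D3(BJ)/def2-SVP.

The group stands on C9. The bond to ask about is C9-C7. The share of its change in bond order that C9-C7 has made at the transition state of the ethyl member, 31%, is larger than that at the transition state of the acetamido member, 18%. I set that bond beside its partner in each member. At the transition state of the ethyl member, C9-C7 is less advanced than C4-C2, and at the transition state of the acetamido member, C9-C7 is less advanced than C4-C2.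

Then the other new bond, C4-C2, and its two atoms. The two members are about the same in the share of its change in bond order that C4-C2 has made, the charge on C4 and the charge on C2, all at the transition state.

I go back to the two atoms of C9-C7 and read their charges. The charge on C9 at the transition state of the ethyl member, 0.23 e, is more negative than that at the transition state of the acetamido member, 0.33 e. The charge on C7 at the transition state of the ethyl member, -0.25 e, is more positive than that at the transition state of the acetamido member, -0.28 e.

Where does each step end? The reaction energy in electronic energy between the separate, relaxed molecules of the two sides at ωB97M-V/def2-TZVP//B3LYP-D3(BJ)/def2-SVP in the gas phase for the acetamido member, -19.7 kcal/mol, is lower than that for the ethyl member, -16.9 kcal/mol.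

Does the share of its change that C9-C7 has made go along with the barrier here?

In this pair the lower barrier in electronic energy above the separated molecules at ωB97M-V/def2-TZVP//B3LYP-D3(BJ)/def2-SVP in the gas phase goes with the smaller share of its change in bond order that C9-C7 has made at the transition state.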